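`N/[C:2](=[N:1]\O)[CH2:4][CH:8]=O`

Student: What does it do to this formyl shift if the methyl group on C2 is swapped for an amino group?

Tutor: Start with the drawn structures. The amino member is `N/[C:2](=[N:1]\O)[CH2:4][CH:8]=O`, and it goes to `N[C:2]([N:1](O)[CH:8]=O)=[CH2:4]`. The methyl member is `C/[C:2](=[N:1]\O)[CH2:4][CH:8]=O`, and it goes to `C[C:2]([N:1](O)[CH:8]=O)=[CH2:4]`. In both, the formyl carbon C8 sits on the methylene carbon C4, and C4 is bonded to C2, which is double-bonded to the oxime nitrogen N1. The bond C8-N1 forms, and C4-C8 breaks. C4-C2 rises to a double bond, and C2-N1 drops to a single bond. The reacting atoms form a ring of four atoms at the transition state. The varied group stands on C2, the atom between C4 and N1. C2 takes part in neither the new bond nor the broken one, but both of its neighbours do.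

A forecaster who saw only the structures pictured the lone pair on N1 reaching for C8. It reasoned that positive character would then build up on N1 and C2, with negative character on C4. The forecaster argued that the lone pair of the amino group could share that positive character, and that a methyl group could do this only weakly. It thought that the amino group would also stabilise the reactant, and that this would cancel part of the gain. The forecaster expected the amino member to have the lower barrier by a moderate margin.

For the energies, the level is ωB97M-V/def2-TZVP//B3LYP-D3(BJ)/def2-SVP in the gas phase and the energies are given in electronic energy, unless something else is named; a barrier is counted from the minimum at the reactant end of the path. On the order of the two barriers, the blind forecast that the amino member would have the lower barrier holds: the barrier in electronic energy above the minimum at the reactant end of the path at ωB97M-V/def2-TZVP//B3LYP-D3(BJ)/def2-SVP in the gas phase for the amino member, 44.6 kcal/mol, is lower than that for the methyl member, 47.3 kcal/mol. Set one against the other, the barrier in electronic energy above the minimum at the reactant end of the path at ωB97M-V/def2-TZVP//B3LYP-D3(BJ)/def2-SVP in the gas phase of the amino member lies 2.7 kcal/mol below that of the methyl member. As to the size of that gap, the blind forecast of 4.0 kcal/mol for the gap by which the amino member would lie below the other, both barriers taken in electronic energy above the minimum at the reactant end of the path at ωB97M-V/def2-TZVP//B3LYP-D3(BJ)/def2-SVP in the gas phase, came out 1.3 kcal/mol too large, which counts as a hit.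

Now look at each saddle point. For what follows, the bond orders are of Wiberg's kind, in the IAO basis and the charges are IAO charges, at B3LYP-D3(BJ)/def2-SVP. Taking the bonds to C8 in turn, at the transition state of the amino member, C8-N1 is further along than C4-C8, and at the transition state of the methyl member, C8-N1 is further along than C4-C8. Along the path, the transition state is central in both members. In the optimised structures the two members are about the same in the C8-N1 distance, the C4-C8 distance and the charge on C8, all at the transition state. The two ends of the three-atom unit are where the members part. At the methylene end, the charge on C4 at the transition state of the methyl member, -0.40 e, is more positive than that at the transition state of the amino member, -0.44 e. At the nitrogen end, the charge on N1 at the transition state of the amino member, 0.01 e, is more negative than that at the transition state of the methyl member, 0.09 e. Where the step ends is a separate matter: the reaction energy in electronic energy between the minima at the two ends of the path at ωB97M-V/def2-TZVP//B3LYP-D3(BJ)/def2-SVP in the gas phase for the amino member, 5.8 kcal/mol, is higher than that for the methyl member, 0.7 kcal/mol. Which charge goes with the barrier in this pair?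

In this pair the lower barrier in electronic energy above the minimum at the reactant end of the path at ωB97M-V/def2-TZVP//B3LYP-D3(BJ)/def2-SVP in the gas phase goes with the less positive charge on N1 at the transition state.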